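I read the ring as drawn: `COC(=O)c1ccc([C:1]2=[C:6](C)[CH2:8]S[CH2:4]2)cc1>>COC(=O)c1ccc(-[c:1]2[c:6](C)[cH:8]s[cH:4]2)cc1.[H][H]`. C1 carries the aryl ring with the para ester group. C6 carries a methyl group. C1 and C6 share the ring double bond. C4 stands next to C1 and holds H4. C8 stands next to C6 and holds H8. The sulfur atom links C4 and C8, so the ring has five atoms.

Now I say what must change. H8-C8 breaks. C4-H4 breaks. H8-H4 forms, and the two hydrogens leave as dihydrogen. The step drawn here, read from left to right, is a loss of dihydrogen from a five-membered ring (a 1,4-elimination across the ring).

Now for what one would expect from these structures. The forecaster concluded that the path should run through a single cyclic transition state with no intermediate. The forecaster argued that the aryl ring on C1 and its ester should take up the allylic character at C4, so C4-H4 should loosen before H8-H4 changes, but the premise is mistaken: C1 is the middle carbon of that allyl unit, so the allylic character spreads to C6, not into the aryl ring. The forecaster judged that the transition state should be central, with H8-H4 partly formed and both carbon-hydrogen bonds stretched. The forecaster reasoned that the barrier should come from the two hydrogens having to reach each other while two bonds break.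

Now I walk the path from the reactant end. I need a ground for every energy: the level is B3LYP-D3(BJ)/def2-SVP in the gas phase, the energies are given in electronic energy and a barrier is counted from the minimum at the reactant end of the path, unless something else is named. I need a yardstick for the bonds as well: the bond orders are of Wiberg's kind, in the IAO basis and the charges are IAO charges.

I fix on H8-H4 and its two partners, H8-C8 and C4-H4. 3% into the stretch of the path in which the bonds change, the electronic energy at B3LYP-D3(BJ)/def2-SVP in the gas phase stands at 29.6 kcal/mol above the minimum at the reactant end of the path; H8-H4 is 1.58 Å long (bond order 0.04), H8-C8 is 1.20 Å long (0.87), C4-H4 is 1.19 Å long (0.88).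

How many stages does the path run in? The blind forecast that the path would run in one stage holds: the path runs in one stage.

Where does the transition state lie? 36% of the stretch of the path in which the bonds change lies before the transition state. The blind forecast that the transition state would be central holds: the three forming and breaking bonds have made 50% of their change in bond order at the transition state, on average: by that measure (under 40% early, over 60% late) it is central; where it lies on the way, in per cent of the stretch, is another measure.

How high is the climb? The calculation gives a barrier of 62.7 kcal/mol above the minimum at the reactant end of the path, in electronic energy at ωB97M-V/def2-TZVP//B3LYP-D3(BJ)/def2-SVP in the gas phase. Beside it I set a barrier of 59.2 kcal/mol above the minimum at the reactant end of the path, in electronic energy at B3LYP-D3(BJ)/def2-SVP in the gas phase. The blind forecast of 48.0 kcal/mol for the barrier in electronic energy above the minimum at the reactant end of the path at B3LYP-D3(BJ)/def2-SVP in the gas phase came out 11.2 kcal/mol too low.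

How do H8-C8 and C4-H4 move relative to each other? Along the path H8-C8 and C4-H4 change together. Now the sequence of C4-H4 and H8-H4: the blind forecast that C4-H4 would change before H8-H4 along the path has the numbers leaning for it: the bond orders put C4-H4 slightly ahead, though not by enough on every measure for a firm call.

On the far side of the summit I check H8-H4 and its partners once more. 51% into the stretch of the path in which the bonds change, the electronic energy at B3LYP-D3(BJ)/def2-SVP in the gas phase stands at 55.5 kcal/mol above the minimum at the reactant end of the path; H8-H4 is 0.88 Å long (bond order 0.68), H8-C8 is 1.71 Å long (0.24), C4-H4 is 1.70 Å long (0.24).

The path goes on beyond the point at 51% of that stretch: the energy there is still 40.8 kcal/mol above the minimum at the product end of the path. In the calculation the step has a 14.7 kcal/mol reaction energy between the minima at the two ends of the path, in electronic energy at B3LYP-D3(BJ)/def2-SVP in the gas phase.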